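In `C[Si:6](C)(C)[CH2:5][C:1](c1ccco1)=[O:4]>>C[Si:6](C)(C)[O:4][C:1](c1ccco1)=[CH2:5]` a trimethylsilyl group sits on C5, and right next to C5 stands C1, the carbonyl carbon of a ketone that also carries a furan ring. The step drawn here, read from left to right, is a 1,3-shift of a silyl group from carbon to oxygen.

I read the left side from the silicon outward. Si6 has four neighbours: three methyl groups and C5. C5 is a methylene carbon with two hydrogens, and its remaining neighbour is C1. C1 holds O4 by a double bond and carries the furan through the ring carbon next to the ring oxygen. The furan is a five-membered ring with one oxygen and two carbon-carbon double bonds as drawn. O4 is bonded to C1 alone. Along the chain from Si6 through C5 and C1 to O4, the silicon and the oxygen stand three bonds apart.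

Si6-C5 breaks and Si6-O4 is the new bond. C5-C1 rises to a double bond, and C1-O4 drops to a single bond. The product is a silyl enol ether: O4 now bears the silicon and C1, and C5 is a methylene end, doubly bonded to C1. None of the furan's bonds stands among the bonds that change, and neither do the bonds from silicon to its methyl groups. Both hydrogens stay on C5, the furan stays on C1, and Si6 again has four neighbours, with O4 in the place of C5.

Geometries from B3LYP-D3(BJ)/def2-SVP; on them electronic energies in the gas phase, barriers from the reactant at its lowest located minimum. From B3LYP-D3(BJ)/def2-SVP to ωB97M-V/def2-TZVP this step's barrier goes from 34.8 kcal/mol to 31.4 kcal/mol: by -3.4 kcal/mol. The 118 steps of its class computed alike show -3.5 kcal/mol in the median for that change, eight of ten between -4.1 kcal/mol and -2.7 kcal/mol: this step lies inside that span. In eight of ten or more of these steps the class's median, added to the barrier at B3LYP-D3(BJ)/def2-SVP, gave the barrier at ωB97M-V/def2-TZVP to within 0.8 kcal/mol: on a next step of the class computed alike allow for that much. For this step the sum is 31.3 kcal/mol and the barrier at ωB97M-V/def2-TZVP 31.4 kcal/mol: 0.1 kcal/mol apart, within the allowance; with nothing added the two barriers lie 3.4 kcal/mol apart; this step is itself among the 118 steps counted.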